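I start with what the forecaster could see: the structures, the bonds that change, the level and the medium. It could see no number of the calculation. I begin where it began, with the drawing.

Here is the step: `C/[CH:4]=[CH:2]/[CH:9]=[O:8].C/[CH:1]=[CH:5]/c1ccco1>>C[C@@H:4]1[CH:2]=[CH:9][O:8][C@@H:1](C)[C@@H:5]1c1ccco1`.

As drawn, from left to right, this step is a hetero-Diels-Alder reaction of a heterodiene with an alkene.

Partner A is `C/[CH:4]=[CH:2]/[CH:9]=[O:8]`, which bears C2, C4, O8 and C9, and partner B is `C/[CH:1]=[CH:5]/c1ccco1`, which bears C1 and C5.

I read the drawing atom by atom. In partner A, C4 and C2 share a double bond and C9 and O8 share another. C2 and C9 are joined by the single bond between them. In partner B, C1 and C5 share the double bond. C1 carries a methyl group and C5 carries the furan ring. C4-C5 forms. O8-C1 forms. The product holds a six-membered ring of C4, C2, C9, O8, C1 and C5. C2-C9 rises to a double bond. C4-C2 drops to a single bond. C9-O8 drops to a single bond. C5-C1 drops to a single bond.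

Now I follow the forecaster's line of thought. The forecaster reasoned that the aldehyde would make partner A poor in electrons, with C4 as its most electrophilic end. It reasoned that the furyl group on C5 would feed electrons into the alkene and leave C1 as the more nucleophilic site. The forecaster thought that pairing C4 with C5 and O8 with C1 would leave that match partly unused. It expected a barrier above what the ideal match would give. The furyl group should still keep the step accessible by spreading positive character at C5. The forecaster expected the carbon-carbon contact to be the advanced one, because the frontier orbitals should overlap best there. It thought that the oxygen end would engage only once charge had built up. It concluded that the transition state would be central.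

Now the calculation. The saddle point carries a single imaginary frequency of 498i cm-1. How long are the new contacts there? The optimised structure has C4-C5 at 2.12 Å at the transition state. The forecast of 2.10 Å for C4-C5 came out 0.02 Å too short, which counts as a hit.

On the oxygen side, the same structure has O8-C1 at 1.98 Å. The forecast of 2.55 Å for O8-C1 came out 0.57 Å too long.

Next I want a measure of how far each new bond has come. By bond order is meant the Wiberg bond order in the IAO basis, by charge the IAO charge, at B3LYP-D3(BJ)/def2-SVP. The bond order of C4-C5 at the transition state, 0.42, and that of O8-C1, 0.39, are about the same. C4-C5 stands at 43% of its change in bond order at the transition state, and O8-C1 stands at 42% of its change in bond order. The pair carries a synchronicity of 0.99 at the transition state. The blind forecast that the transition state would be central holds: this is a central transition state.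

At the transition state, C4-C5 and O8-C1 are about equally far along. Over the whole path, the path runs in one stage, and along the path C4-C5 and O8-C1 change together. The forecaster's guess that the carbon-carbon contact would lead, with the oxygen end engaging only later, does not hold.

What of the bonds inside the ring? The saddle point has C2-C9 with a bond order of 1.43 at the transition state, C4-C2 with a bond order of 1.36 and C9-O8 with a bond order of 1.44. Beside them stands C5-C1 with a bond order of 1.34.

Where does the charge go? Partner B has given up 0.15 e of charge at the transition state, and partner A has taken up 0.15 e of charge at the transition state. I turn to the frontier levels. I see the HOMO of partner B at -5.6 eV at B3LYP-D3(BJ)/def2-SVP, facing the LUMO of partner A at -1.8 eV at B3LYP-D3(BJ)/def2-SVP. The gap from the HOMO of partner A to the LUMO of partner B at B3LYP-D3(BJ)/def2-SVP, 6.2 eV, is larger than the gap from the HOMO of partner B to the LUMO of partner A at B3LYP-D3(BJ)/def2-SVP, 3.8 eV.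

Energy is my final question. The setting, unless another is named: electronic energy, ωB97M-V/def2-TZVP//B3LYP-D3(BJ)/def2-SVP, the gas phase, with a barrier measured from the separated molecules. For the whole step I get a reaction energy of -26.4 kcal/mol at ωB97M-V/def2-TZVP//B3LYP-D3(BJ)/def2-SVP in the gas phase, in electronic energy, between the separate, relaxed molecules of the two sides.

What does it cost to reach the saddle point? The 19.9 kcal/mol of electronic energy to distort partner A, the 14.0 kcal/mol of electronic energy to distort partner B and the electronic interaction energy of -16.2 kcal/mol between them add up to the barrier of 17.7 kcal/mol in electronic energy above the separated molecules at B3LYP-D3(BJ)/def2-SVP in the gas phase.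

The climb I set out to estimate is a 23.6 kcal/mol barrier at ωB97M-V/def2-TZVP//B3LYP-D3(BJ)/def2-SVP in the gas phase, in electronic energy, above the separated molecules. The blind forecast of 24.0 kcal/mol for the barrier in electronic energy above the separated molecules at ωB97M-V/def2-TZVP//B3LYP-D3(BJ)/def2-SVP in the gas phase came out 0.4 kcal/mol too high, which counts as a hit.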